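Question: which bonds change in the step `O=[C:4]1[CH2:7][C@@:5](c2cc(F)cc(F)c2)(C(F)(F)F)[O:8]1>>O=[C:4]=[CH2:7].Fc1cc(F)cc([C:5](C(F)(F)F)=[O:8])c1`, and what does its barrier come to?

C5 bears a trifluoromethyl group and a difluorophenyl group, whose two fluorine atoms stand on the ring positions meta to C5. Next to it, C7 is a methylene carbon with two hydrogens and no other substituent. C4 bears the carbonyl oxygen outside the ring. As drawn, from left to right, this step is a [2+2] cycloreversion of a beta-lactone to a ketene and a carbonyl compound.

The reactant is one molecule with a four-membered ring made of C4, C7, C5 and O8. C4 is the carbonyl carbon of this cyclic ester and is joined to O8 and C7. O8 links C4 to C5, and C7 also links C4 to C5. C5 carries no hydrogen. Its four neighbours are O8, C7, the trifluoromethyl carbon and a carbon of the difluorophenyl group, all different, and C5 is a stereocentre as drawn.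

Every bond that changes lies in the ring. Two ring bonds that share no atom break: C7-C5 and O8-C4. Each of the two remaining ring bonds rises to a double bond: C7-C4 and C5-O8. The trifluoromethyl group, the difluorophenyl group and the carbonyl oxygen on C4 stay attached where they are.

The ring is gone and two molecules stand in its place. In `[CH2:7]=[C:4]=O` the new double bond is C7-C4, and C4 now bears two double bonds. In `[O:8]=[C:5](c1cc(F)cc(F)c1)C(F)(F)F` the new double bond is C5-O8, and C5 is no longer a stereocentre.

Both barriers are electronic energies in the gas phase, counted from the reactant at its lowest located minimum, on geometries from B3LYP-D3(BJ)/def2-SVP. +4.5 kcal/mol: by so much this step's barrier moves from B3LYP-D3(BJ)/def2-SVP, 53.1 kcal/mol, to ωB97M-V/def2-TZVP, 57.6 kcal/mol. For that change the class's median is +5.4 kcal/mol over 161 steps computed alike; eight of ten lie between +3.5 kcal/mol and +7.9 kcal/mol; this step lies inside that span. Add the class's median to a barrier at B3LYP-D3(BJ)/def2-SVP: in eight of ten or more of these steps the sum lay within 2.5 kcal/mol of the barrier at ωB97M-V/def2-TZVP; on a next step of the class allow for as much. On this step itself 53.1 kcal/mol with the median added gives 58.5 kcal/mol, 0.9 kcal/mol from the 57.6 kcal/mol at ωB97M-V/def2-TZVP: within that allowance.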